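The molecule strings three ring units together. A coumarin, a benzene ring fused to a lactone ring, carries a hydroxy group on the carbon beside its point of attachment, and a single bond joins that carbon's neighbour in the lactone ring to a pyridine ring. The pyridine is joined in turn to a phenyl ring by a second single bond. The structure is `[Cl:2][c:12]1ccc[c:3]([c:6]1-[c:10]1[c:5]([C:7]#[N:1])c(nc([cH:4]1)-c1c(=O)oc2c(cccc2)c1O)[NH2:9])[F:8]`. The moving part is that second link, C10-C6, with C10 in the pyridine ring and C6 in the phenyl ring. The motion is the passage of two joined aromatic rings through a common plane. Of the four atoms beside the axis, C4 bears a hydrogen, C5 bears a cyano group, C12 bears a chlorine and C3 bears a fluorine. In the flat form C5 lines up with C12, and C4 with C3. Only this passage was computed, not the one that brings C5 past C3. The pyridine also bears an amino group on the carbon beyond C5, beside the ring nitrogen, and the coumarin joins the pyridine at the carbon beyond C4. The origin of structures and energies is OrbMol v2, which is a neural network potential.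

The forecaster reasoned from the drawing alone. It judged that the rings began almost perpendicular, as conjugation between them was worth far less than the repulsion from the halogens and the cyano carbon, while the hydrogen side allowed some relief. It took the specified passage to be the harder of the two, with chlorine sliding past the cyano carbon as the dominant contact and fluorine passing the hydrogen as a lesser penalty. It pictured the saddle point bending both exocyclic bonds outward, splaying the axis and puckering the rings. The cyano group was thought to bend away from chlorine toward the amino group, which buttressed it and stiffened the passage. The distant hydroxycoumarin unit was dismissed as unimportant, and the forecaster settled on a barrier typical of biaryls with three real ortho substituents.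

What does the turn cost? Values are gas-phase electronic energy, counted from the starting minimum. The turn passes through a saddle point 28.8 kcal/mol above the start. A single initial conformer stands behind the barrier. The guess for the barrier, 19.0 kcal/mol, turned out 9.8 kcal/mol too low. End minus start comes to 0.1 kcal/mol, and the two count as level.

How far does the axis turn? The twist about C10-C6 is about 75° before the turn, 7° in the transition structure and about 75° after the turn. The guess of 77° for the twist at the start was about 2° too wide. The torsion angle C5-C10-C6-C3 measures 175° in the transition structure. What happens at the axis and the angle beside it? C10-C6 runs from 1.49 Å through 1.52 Å in the transition structure to 1.49 Å. The angle C10-C6-C12 is 123° before the turn, 128° at the saddle and 123° after the turn.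

Which contacts tighten along the two edges? Here C7 is the carbon of the cyano group and N1 its nitrogen. On the edge where C5 faces C12, the closest contact at the transition state is C7···Cl2 at 2.71 Å. At the transition state, where C4 meets C3, H4···F8 is down to 1.88 Å. What of the amino group beside the cyano group, to which H9 belongs? Before the turn the distance H9···N1 is 2.8 Å, at the saddle point 2.3 Å, after the turn 2.8 Å. The potential was fitted to ωB97M-V in def2-TZVPD.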